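In `CC[C:9](C)=[C:7]=O.O=[C:3]=[CH:8]C(F)(F)F>>CC[C@:9]1(C)[C:7](=O)[C@@H:8](C(F)(F)F)[C:3]1=O` the bonds to be made are C9-C3 and C7-C8. Nothing is broken outright: C9-C7 drops to a single bond, and C8-C3 drops to a single bond. Both partners are ketenes, and every atom of the two is found again in the product. In `CC[C:9](C)=[C:7]=O` the carbon C7 carries the oxygen and stands double-bonded to C9, which bears a methyl group and an ethyl group. In `O=[C:3]=[CH:8]C(F)(F)F` the carbon C3 carries the oxygen and stands double-bonded to C8, which bears one hydrogen and the trifluoromethyl group.

The pairing is crosswise. The new bond C9-C3 joins the oxygen-bearing carbon of the trifluoromethyl partner to the disubstituted end of the other partner. The new bond C7-C8 joins the oxygen-bearing carbon of that other partner to the end that holds the trifluoromethyl group. Walking along the product from C9, one meets C7, then C8, then C3, and C3 is bonded back to C9. The product as drawn is a four-membered ring holding two ketone groups, with one saturated ring carbon between them on either side. Both oxygens stay on the carbons that brought them: C7 and C3 are the ketone carbons of the product. C9 ends up with four carbon neighbours, namely the methyl carbon, the ethyl carbon, C7 and C3. C8 ends up bonded to its hydrogen, the trifluoromethyl carbon, C7 and C3. Both are stereocentres in the product as drawn.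

How high does the saddle point on the way to this product stand? No structure was relaxed in a solvent: each number there rests on single points at the gas-phase geometries and is set against the gas phase; energies are electronic, at B3LYP-D3(BJ)/def2-SVP, the barrier counted from the complex of the two partners; 0.5 kcal/mol or less counts as about the same. The calculation finds a barrier of 15.3 kcal/mol in the gas phase. In the conductor-like model acetonitrile lowers the barrier by 8.9 kcal/mol and toluene lowers it by 4.7 kcal/mol. In SMD acetonitrile lowers the barrier by 9.6 kcal/mol and toluene lowers it by 4.5 kcal/mol. For acetonitrile SMD leaves the barrier 0.7 kcal/mol below the conductor-like model's, the larger of the two gaps between the models. The trifluoromethyl group stands on C8 throughout the step, and the methyl and ethyl groups stand on C9. By charge is meant the IAO charge. The labelled atoms are C9 and C7 of the disubstituted ketene and C3 and C8 of the trifluoromethyl ketene, and at them C9-C3 and C7-C8 form, C9-C7 drops to a single bond and C8-C3 drops to a single bond. At the transition state the labelled atoms bear 0.12 e less charge, signs aside, than at the reactant end of the path. In every 100 steps computed alike whose labelled atoms bear over 0.10 e less charge, signs aside, at the transition state, acetonitrile in the conductor-like model lowers the barrier in 31, raises it in 34 and leaves it about the same in 35: this step belongs to the 31 with the lower barrier; in SMD acetonitrile lowers this step's barrier.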